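`C[C:6](=O)[O:3]/[CH:8]=[CH:9]\[C:7](c1ccccn1)=[O:1]>>C[C:6](=O)[O:1]/[C:7](c1ccccn1)=[CH:9]\[CH:8]=[O:3]`

`C[Si](C)(C)C[C:7](/[CH:9]=[CH:8]\[O:3][C:6](C)=O)=[O:1]>>C[Si](C)(C)C/[C:7](=[CH:9]/[CH:8]=[O:3])[O:1][C:6](C)=O`

As drawn, from left to right, either reaction is a 1,5-shift of an acyl group between the two oxygens of an enol ester of a 1,3-dicarbonyl compound.

One group is all that separates the two structures: C7 carries a pyridine ring in the 2-pyridyl member and a silicon-bearing group in the (trimethylsilyl)methyl member. The rest of each molecule is one chain. An acetyl group, with C6 as its carbonyl carbon, sits on O3. O3 is bonded to C8, C8 is double-bonded to C9, C9 is bonded to C7, and C7 is a ketone carbon with O1 as its oxygen. In the 2-pyridyl member, C7 is bonded to a ring carbon next to the ring nitrogen. In the (trimethylsilyl)methyl member, C7 is bonded to a methylene carbon, and that carbon is bonded to a silicon atom bearing three methyl groups.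

In both reactions, O3-C6 breaks and O1-C6 forms. Along the chain, C8-O3 rises to a double bond, C7-C9 rises to a double bond, C9-C8 drops to a single bond and O1-C7 drops to a single bond. The changed group stands on C7, next to O1, the atom that gains the acetyl group. Each product has an aldehyde at C8, with O3 as its oxygen, and an acetate bonded through O1 to C7, which still carries the changed group.

No structure is optimised anew for either level: the geometries are those of B3LYP-D3(BJ)/def2-SVP; the kind of energy and the medium stay the same throughout: electronic energy, in the gas phase; the zero of both barriers is the reactant at its lowest located minimum; a gap is called only where it is larger than 1.0 kcal/mol.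

At B3LYP/def2-SVP, the 2-pyridyl member has a barrier of 16.4 kcal/mol and the (trimethylsilyl)methyl member one of 12.4 kcal/mol; between the two lies a gap of 4.0 kcal/mol, the (trimethylsilyl)methyl member being the lower.

At B3LYP-D3(BJ)/def2-SVP the barrier is 14.4 kcal/mol for the 2-pyridyl member and 12.6 kcal/mol for the (trimethylsilyl)methyl member; the (trimethylsilyl)methyl member's is the lower by 1.8 kcal/mol.

From B3LYP/def2-SVP to B3LYP-D3(BJ)/def2-SVP the 2-pyridyl member's barrier moves by -2.0 kcal/mol and the (trimethylsilyl)methyl member's by +0.2 kcal/mol; the gap between the two, counted as the (trimethylsilyl)methyl member's barrier less the 2-pyridyl member's, changes from -4.0 kcal/mol to -1.8 kcal/mol, by 2.2 kcal/mol.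

Across 311 counted pairs of 235 reactions in this class, barriers move by 0.6 kcal/mol in the median, gaps by 0.2 kcal/mol, each taken without its sign; in eight of ten pairs the gap moves by 1.0 kcal/mol at most; among the 179 pairs with a called gap at B3LYP/def2-SVP the order is the same at B3LYP-D3(BJ)/def2-SVP for 159, the other way round for none and too close to call for 20; the count takes in this pair too.

For a further pair of this class, the estimate of the gap at B3LYP-D3(BJ)/def2-SVP is the gap at B3LYP/def2-SVP, to within 1.0 kcal/mol in eight cases of ten; against a gap's 0.2 kcal/mol, a barrier's own median move is 0.6 kcal/mol: twice as much or more; none of these numbers says how accurate either level is.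

This pair's own move of the gap, 2.2 kcal/mol, lies beyond the 1.0 kcal/mol that covers eight cases of ten; and the order stands: the lower barrier is the (trimethylsilyl)methyl member's at B3LYP/def2-SVP and at B3LYP-D3(BJ)/def2-SVP.

How often such an estimate holds was counted on some computed cases of the class; for further cases it may hold less often.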